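`[c:6]12c(cc[n+:9]([c:7]1-[c:3]1[cH:1]cc(c[c:2]1[CH3:5])NS(=O)(C)=O)[O-:4])c(-c1ccc(cc1F)F)cc[n:8]2`

We begin with the groups flanking the bond C3-C7, drawn here on the board: `[c:6]12c(cc[n+:9]([c:7]1-[c:3]1[cH:1]cc(c[c:2]1[CH3:5])NS(=O)(C)=O)[O-:4])c(-c1ccc(cc1F)F)cc[n:8]2`. Around C3-C7, C6 belongs to a fused ring, N9 bears an N-oxide oxygen, C2 bears a methyl group and C1 bears a hydrogen. No bond forms or breaks: this is a rotation around the bond between two aromatic rings, through the flat form. We hold the fused ring system still and swing the benzene ring about that single bond, with its sulfonamide group sitting opposite C3, away from the action. Going through the plane brings C2 past N9 and C1 past C6. The source of structures and energies is OrbMol v2 (a neural network potential).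

The forecaster looked only at the drawing and the motion. The forecaster placed the serious trouble on the edge where the methyl group on C2 pressed against O4, reasoning that oxygen was compact and strongly negative and that the methyl hydrogens could turn to offer a weak attraction, which softened the contact without relieving it. On the other edge, H1 pointed at C6 and toward the lone pair of N8, a mild and perhaps slightly attractive contact, as no hydrogen sat at that position. With the crowding gathered on a single edge, the forecaster reasoned that the ring bond could bend and splay the methyl group away from O4 while the central bond stretched. That reasoning led to a barrier judged below that of a biaryl with methyl groups on both edges, yet still substantial. For the starting form, the forecaster pictured rings well turned but short of a right angle, held there by weak attraction between O4 and nearby hydrogens and by residual conjugation.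

Now we write the calculation on the board. Barriers start from the starting minimum, as gas-phase electronic energy. The path from start to end crosses a 26.8 kcal/mol barrier. The path began from one starting conformer. The forecast of 14.0 kcal/mol for the barrier turned out 12.8 kcal/mol too low. The end minus the start is 0.3 kcal/mol, too little to call one the lower. Next we follow the rings along the path. The twist of one ring against the other is about 65° in the starting form, 5° at the top of the barrier and about 65° in the final form. The guess of 63° for the twist at the start was about 2° too narrow. The torsion C2-C3-C7-C6 measures 177° at the top of the barrier. We turn to the contacts on the edges. Where C2 passes N9, the nearest approach is H5···O4 at 2.23 Å. On the edge where C1 faces C6, the closest contact at the top of the barrier is H1···N8 at 2.00 Å. We pause on the origin of these numbers. The potential approximates ωB97M-V/def2-TZVPD. Then we return to the framework around the turning bond. In the starting form the angle C3-C7-N9 is 118°, at the top of the barrier 122°, in the final form 118°. C3-C7 passes from 1.48 Å through 1.50 Å at the top of the barrier to 1.48 Å. We add a last note at the margin of the board. The passage with C2 facing C6 was not computed.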